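Question: follow the ring closure `N/[CH:8]=[C:5](/O)[N:6]=[CH2:9]>>N[C@H:8]1[CH2:9][N:6]=[C:5]1O` along its computed path and say where the transition state lies, how the bonds change and how high the barrier is.

The reacting atoms C8, C5, N6 and C9 form a ring of four atoms at the transition state. In the reactant `N/[CH:8]=[C:5](/O)[N:6]=[CH2:9]` these four atoms stand in an open chain. C8 carries the amino group and one hydrogen and is drawn with a double bond to C5. C5 carries the hydroxyl group and is drawn with a single bond to N6. N6 is drawn with a double bond to C9, a methylene end. In the product `N[C@H:8]1[CH2:9][N:6]=[C:5]1O` the chain ends are joined, so a four-membered ring stands where the chain was.

Reading the two drawings against each other gives the list of changes. C8-C9 forms. C5-C8 drops to a single bond. C5-N6 rises to a double bond. C9-N6 drops to a single bond. The amino group and the hydroxyl group keep their places on C8 and C5.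

Three things are open. How do the changes spread over the path? Where on that path does the transition state lie? How high is the barrier?

Two conventions are needed for what comes next: the bond orders are of Wiberg's kind, in the IAO basis, and the level is B3LYP-D3(BJ)/def2-SVP in the gas phase and the energies are given in electronic energy, unless something else is named; a barrier is counted from the minimum at the reactant end of the path.

The bond to watch is the new one between the two chain ends, and the place to start is the reactant end of the stretch. In the calculation, at 1% of the stretch of the path in which the bonds change the electronic energy at B3LYP-D3(BJ)/def2-SVP in the gas phase is 23.0 kcal/mol above the minimum at the reactant end of the path, with C8-C9 at 2.52 Å (bond order 0.17).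

What does the path show on the manner of the change? Along the path the bonds change in one stage. For the new bond itself, C8-C9 is half changed at 47% of the stretch of the path in which the bonds change.

Next comes the position of the saddle point on the same scale: the transition state lies at 49% of that stretch. As to its character, judged by how far the bond changes have come, the transition state is central.

The height of that saddle point is the third question. The optimised path has a 43.5 kcal/mol barrier in electronic energy above the minimum at the reactant end of the path at B3LYP-D3(BJ)/def2-SVP in the gas phase. Single-point energies on the same geometries give a 39.6 kcal/mol barrier in electronic energy above the minimum at the reactant end of the path at ωB97M-V/def2-TZVP//B3LYP-D3(BJ)/def2-SVP in the gas phase.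

What remains is the product end of the stretch, where the distance between C8 and C9 and the energy are again the things to look at: at 98% of the stretch of the path in which the bonds change the electronic energy at B3LYP-D3(BJ)/def2-SVP in the gas phase is 17.4 kcal/mol above the minimum at the reactant end of the path, with C8-C9 at 1.74 Å (bond order 0.92).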